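`CC[C:8]#[N+:6][O-:3].CO[C:1]#[CH:2]`

Two bonds have to be made here, C8-C2 and O3-C1, and we write the step out in full so that all of us can see them: `CC[C:8]#[N+:6][O-:3].CO[C:1]#[CH:2]>>CC[c:8]1[n:6][o:3][c:1](OC)[cH:2]1`. Nothing has to be broken outright: every connection on the left stays in place on the right.

Let us read the left side slowly. In `CC[C:8]#[N+:6][O-:3]` an ethyl group stands on C8, C8 is joined to N6 by a triple bond, N6 carries the positive charge, and O3, bonded to N6, carries the negative one. In `CO[C:1]#[CH:2]` C1 and C2 share a triple bond, C1 carries the methoxy group, and C2 carries a hydrogen. So the drawing pairs the atoms like this: C8 goes to C2, the carbon with the hydrogen, and O3 goes to C1, the carbon with the methoxy group. On the right, in `CC[c:8]1[n:6][o:3][c:1](OC)[cH:2]1`, these atoms stand in a five-membered ring, running C8, N6, O3, C1, C2 and back to C8. The ethyl group stays on C8 and the methoxy group stays on C1. The step drawn here, read from left to right, is a 1,3-dipolar cycloaddition of a nitrile oxide to an alkyne.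

Now we want to walk along the path, from the reactant end to the product end, and we need our conventions up on the board for that. For everything we now write down, unless something else is named, an energy here is an electronic energy at B3LYP-D3(BJ)/def2-SVP in the gas phase and a barrier is counted from the complex of the two partners. For the bonds, the bond orders are of Wiberg's kind, in the IAO basis.

We begin near the reactant end of the stretch, with our eyes on C8 and C2 and on O3 and C1. 3% of the way along the stretch of the path in which the bonds change, the electronic energy at B3LYP-D3(BJ)/def2-SVP in the gas phase lies 13.0 kcal/mol above the complex of the two partners; C8-C2 measures 2.41 Å (bond order 0.10), O3-C1 measures 2.82 Å (0.05).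

Where along that stretch does the transition state lie? The transition state comes at 18% of the stretch of the path in which the bonds change. And how far have the bond changes come there? Judged by how far the bond changes have come at the transition state, 17% on average (under 40% early, over 60% late), the transition state is early; the per cent of the stretch says where it lies on the way, which is another measure. How high is the climb to it? The calculation gives a 16.1 kcal/mol barrier above the complex of the two partners, in electronic energy at B3LYP-D3(BJ)/def2-SVP in the gas phase; beside it stands a 19.4 kcal/mol barrier above the complex of the two partners, in electronic energy at ωB97M-V/def2-TZVP//B3LYP-D3(BJ)/def2-SVP in the gas phase.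

Do C8-C2 and O3-C1 change together or one after the other? Along the path C8-C2 changes before O3-C1. At what point of the stretch is each of the two half changed? C8-C2 is half changed at 34% of the stretch of the path in which the bonds change, and O3-C1 is half changed at 63% of that stretch. Along the path the bonds change in one stage.

We read C8-C2 and O3-C1 once more, at the close of the stretch in which they change. 100% of the way along the stretch of the path in which the bonds change, the electronic energy at B3LYP-D3(BJ)/def2-SVP in the gas phase lies 76.5 kcal/mol below the complex of the two partners; C8-C2 measures 1.45 Å (bond order 1.20), O3-C1 measures 1.43 Å (1.05). The path goes on beyond the point at 100% of that stretch: the energy there is still 6.2 kcal/mol above the minimum at the product end of the path. The step as a whole comes out with a reaction energy of -82.7 kcal/mol between the minima at the two ends of the path, in electronic energy at B3LYP-D3(BJ)/def2-SVP in the gas phase.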